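`[N-:9]=[N+:4]=[O:8].C[C:7](C)=[CH:3]C1CC1`

The alkene carbon C7 bears two methyl groups, its neighbour C3 bears one hydrogen and a cyclopropyl group, and the three-atom chain of the other partner ends in N9 and O8, with N4 in the middle. Drawn in full, the step is `[N-:9]=[N+:4]=[O:8].C[C:7](C)=[CH:3]C1CC1>>C[C:7]1(C)[N:9]=[N:4][O:8][C@H:3]1C1CC1`. The step drawn here, read from left to right, is a 1,3-dipolar cycloaddition of nitrous oxide to an alkene. The new bonds N9-C7 and O8-C3 close a ring of five atoms in the product, while C3-C7 drops to a single bond and O8-N4 drops to a single bond.

The forecaster reasoned that the chain would be a poor dipole that would resist bending. The forecaster judged that bending it would be costly in distortion energy and that this cost would dominate the barrier. The methyl and cyclopropyl groups should raise the occupied orbital of the alkene and help its interaction with the dipole. The forecaster thought that the same groups would also impede the approaching atoms and that help and hindrance would roughly offset. For the reaction energy, the forecaster reasoned that trading pi bonds for new single bonds should release energy. The forecaster expected the weak nitrogen-oxygen single bond of the ring and the stabilization given up by the dipole to limit that release.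

How high, then, is the saddle point? The answer depends on the kind of energy and on the zero of the count, so both need fixing. Throughout, the setting, unless another is named: electronic energy, ωB97M-V/def2-TZVP//B3LYP-D3(BJ)/def2-SVP, the gas phase, with a barrier measured from the separated molecules. The calculation places the saddle point at a barrier of 28.9 kcal/mol at ωB97M-V/def2-TZVP//B3LYP-D3(BJ)/def2-SVP in the gas phase, in electronic energy, above the separated molecules. The blind forecast of 27.0 kcal/mol for the barrier in electronic energy above the separated molecules at ωB97M-V/def2-TZVP//B3LYP-D3(BJ)/def2-SVP in the gas phase proved 1.9 kcal/mol too low, which counts as a hit.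

The kinds of energy come next, one at a time. With zero-point energy included, the step has a barrier of 29.8 kcal/mol at ωB97M-V/def2-TZVP//B3LYP-D3(BJ)/def2-SVP in the gas phase, in electronic energy with zero-point energy, above the separated molecules. Enthalpy gives a barrier of 29.0 kcal/mol at ωB97M-V/def2-TZVP//B3LYP-D3(BJ)/def2-SVP in the gas phase, in enthalpy, above the separated molecules. The harmonic free energy brings a barrier of 41.0 kcal/mol at ωB97M-V/def2-TZVP//B3LYP-D3(BJ)/def2-SVP in the gas phase, in free energy (harmonic, 1 atm), above the separated molecules. Treating the low modes after Grimme gives a barrier of 41.2 kcal/mol at ωB97M-V/def2-TZVP//B3LYP-D3(BJ)/def2-SVP in the gas phase, in free energy (low modes after Grimme, 1 atm), above the separated molecules. The standard state of a free energy is the reference to which each species is referred, and for dissolved molecules that reference is a fixed concentration. The harmonic treatment on the molar reference comes to a barrier of 39.1 kcal/mol at ωB97M-V/def2-TZVP//B3LYP-D3(BJ)/def2-SVP in the gas phase, in free energy (harmonic, 1 M), above the separated molecules. The Grimme treatment on that reference comes to a barrier of 39.3 kcal/mol at ωB97M-V/def2-TZVP//B3LYP-D3(BJ)/def2-SVP in the gas phase, in free energy (low modes after Grimme, 1 M), above the separated molecules.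

The count can also start at the complex that the two partners form. From that zero the step has a barrier of 32.4 kcal/mol at ωB97M-V/def2-TZVP//B3LYP-D3(BJ)/def2-SVP in the gas phase, in electronic energy, above the complex of the two partners. The free energy from the same zero gives a barrier of 35.9 kcal/mol at ωB97M-V/def2-TZVP//B3LYP-D3(BJ)/def2-SVP in the gas phase, in free energy (harmonic, 1 atm), above the complex of the two partners.

The step leads on to the ring. The path has a reaction energy of -10.7 kcal/mol at ωB97M-V/def2-TZVP//B3LYP-D3(BJ)/def2-SVP in the gas phase, in electronic energy, between the minima at the two ends of the path. The same path also has a reaction energy of -3.4 kcal/mol at B3LYP-D3(BJ)/def2-SVP in the gas phase, in electronic energy, between the minima at the two ends of the path. The two sides have a reaction energy of -14.2 kcal/mol at ωB97M-V/def2-TZVP//B3LYP-D3(BJ)/def2-SVP in the gas phase, in electronic energy, between the separate, relaxed molecules of the two sides. The blind forecast of -14.0 kcal/mol for the reaction energy in electronic energy between the separate, relaxed molecules of the two sides at ωB97M-V/def2-TZVP//B3LYP-D3(BJ)/def2-SVP in the gas phase proved 0.2 kcal/mol too high, which counts as a hit.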